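`N#[C:1][CH:2](O)C[C:5](N)=[O:7]`

Groups at the reacting atoms, for later me: C2 bears a hydroxyl group, one hydrogen and a cyano group, whose carbon is C1, and C5 is the carbonyl carbon of a primary amide, with O7 as its oxygen and an amino group as its other substituent. A single methylene carbon links C2 and C5. The step as drawn: `N#[C:1][CH:2](O)C[C:5](N)=[O:7]>>N#[C:1][O:7][C:5]1(N)C[CH:2]1O`. This step is classed by the bonds that change in it: a carbon-carbon bond forms, a carbon-oxygen bond forms, a carbon-carbon bond breaks and a carbon-oxygen double bond becomes a single bond; the other members are steps that start from one molecule, taken from two public data sets and computed anew, that share this pattern. The class takes in which changing bonds share an atom and leaves out all else in a structure; in size the members go up to 10 non-hydrogen atoms.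

The reactant, `N#[C:1][CH:2](O)C[C:5](N)=[O:7]`, is one open chain with no ring in it. Reading across the arrow, C2-C1, the bond from the chain to the cyano group, breaks. C1-O7 forms, and C5-O7 drops to a single bond. C2-C5 forms, a new bond between two carbons linked until now only through the methylene carbon. At the saddle point the reacting atoms C1, C2, C5 and O7 form a ring of four atoms. The product, `N#[C:1][O:7][C:5]1(N)C[CH:2]1O`, has a new three-membered ring of C2, C5 and the methylene carbon. In it C5 bears the amino group and O7, O7 bears the cyano group, and C2 bears the hydroxyl group and its hydrogen.

The two barriers told here count from the minimum at the reactant end of the path; in this class one molecule passes through the saddle point; all at B3LYP-D3(BJ)/def2-SVP in the gas phase, the geometries and harmonic frequencies too. Vibrations keep half a quantum each even at absolute zero: the zero-point energy; its change on the way to the saddle point goes into the barrier. This step's barrier: 97.2 kcal/mol in electronic energy, 95.7 kcal/mol with zero-point energy; the correction is -1.5 kcal/mol. Among 118 steps of this class the correction runs from -3.8 kcal/mol to -1.5 kcal/mol in four cases of five, with -2.3 kcal/mol as its median; the step told here lies at the upper end of that range. With only the electronic barrier of a further step in hand: take off 2.3 kcal/mol, keep 1.5 kcal/mol as margin; at least four of five counted steps lay inside. Applied here the rule yields 94.9 kcal/mol, the calculation 95.7 kcal/mol; that leaves 0.8 kcal/mol, which is inside the margin.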